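Start at the reactant end of the path, with the two molecules as they come out of the bottle: `C=C[C:4]#[N+:6][O-:2]` and `C/[N:5]=[CH:8]/CCC#N`. In the first, a vinyl group stands on C4, C4 is triply bonded to N6, and N6 carries the positive charge and is joined to O2, which carries the negative one. In the second, N5 bears a methyl group and is doubly bonded to C8, and C8 holds a hydrogen and a two-carbon chain that ends in a cyano group. What I want to end up with is `C=C[C:4]1=[N:6][O:2][C@H:8](CCC#N)[N:5]1C`.

The step drawn here, read from left to right, is a 1,3-dipolar cycloaddition of a nitrile oxide to an imine.

Two bonds form: C4-N5 and O2-C8. The new ring has five atoms: C4, N6, O2, C8 and N5. N5-C8 drops to a single bond. C4-N6, triple on the left, is drawn double on the right. The vinyl group and the cyano group stand unchanged in the drawing, and C8 is now drawn as a stereocentre. That much anyone can sketch on a napkin. The rest needs the calculation.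

The setting, unless another is named: electronic energy, B3LYP-D3(BJ)/def2-SVP, the gas phase, with a barrier measured from the complex of the two partners. Bond orders are Wiberg bond orders in the IAO basis.

The atoms to watch are the two pairs that must join, C4 with N5 and O2 with C8. 3% of the way along the stretch of the path in which the bonds change, the electronic energy at B3LYP-D3(BJ)/def2-SVP in the gas phase lies 8.3 kcal/mol above the complex of the two partners; C4-N5 measures 2.38 Å (bond order 0.08), O2-C8 measures 2.69 Å (0.05).

Where does the transition state lie on this stretch of the path? 23% of the stretch of the path in which the bonds change lies before the transition state. How high does a chemist have to climb to reach it? The calculation gives a barrier that comes to 12.9 kcal/mol in electronic energy above the complex of the two partners at B3LYP-D3(BJ)/def2-SVP in the gas phase. Right beside it comes a barrier that comes to 14.9 kcal/mol in electronic energy above the complex of the two partners at ωB97M-V/def2-TZVP//B3LYP-D3(BJ)/def2-SVP in the gas phase. And going by the bond orders, how far on are the new bonds at that point? Early or late is judged here by the bond orders: on average the two forming bonds have come 23% of their way at the transition state (early under 40%, late over 60%), which makes it early; the place on the way, in per cent of the stretch, is a second measure.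

Now the order of events. Do C4-N5 and O2-C8 form at the same moment, or one after the other? Along the path C4-N5 changes before O2-C8. C4-N5 reaches half of its change at 33% of the stretch of the path in which the bonds change, and O2-C8 reaches half of its change at 70% of that stretch. The path runs in two stages through a single transition state, with no minimum between them.

Now take C4-N5 and O2-C8 again, at the close of the stretch. 100% of the way along the stretch of the path in which the bonds change, the electronic energy at B3LYP-D3(BJ)/def2-SVP in the gas phase lies 27.8 kcal/mol below the complex of the two partners; C4-N5 measures 1.43 Å (bond order 1.02), O2-C8 measures 1.49 Å (0.87). The point at 100% of that stretch is not the path's end: its energy stands 2.5 kcal/mol above the minimum at the product end of the path. The calculation finds a reaction energy that comes to -30.3 kcal/mol in electronic energy between the minima at the two ends of the path at B3LYP-D3(BJ)/def2-SVP in the gas phase. On the same geometries the more reliable ωB97M-V/def2-TZVP gives this step a reaction energy of -38.9 kcal/mol.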